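`CC[C@:8](C)([C:6]#[CH:9])[OH:3]`

Which bonds change in this step, and what margin belongs with its barrier? A methyl group, an ethyl group, a hydroxyl group and an ethynyl group sit on C8 in the step `CC[C@:8](C)([C:6]#[CH:9])[OH:3]>>CC[C:8](C)=[C:6]=[CH:9][OH:3]`. A carbon-oxygen bond forms, a carbon-oxygen bond breaks, a carbon-carbon single bond becomes a double bond and a carbon-carbon triple bond becomes a double bond: this pattern the step shares with the other members of its class, steps that start from one molecule, all from two public data sets, all recomputed at one level. In the steps of one class the same bonds change and the same ones share an atom; the members have at most 8 non-hydrogen atoms. The reactant is a tertiary alcohol with a terminal alkyne: C8 is a stereocentre, drawn with a defined configuration, and it is bonded to O3 and to the inner alkyne carbon C6. The outer alkyne carbon C9 bears one hydrogen, C6 bears no hydrogen, and O3 bears one hydrogen. The hydroxyl group changes carbon: C8-O3 breaks, and in the same step O3-C9 forms. C6-C9 drops from a triple to a double bond, and C8-C6 rises to a double bond. At the saddle point C8, C6, C9 and O3 form a ring of four atoms. The product is an allene carrying a hydroxyl group: C9 now bears O3 and one hydrogen, C8 bears the methyl and ethyl groups, and C6 carries two double bonds and no substituent. The product as drawn carries no stereocentre mark at C8. One level throughout, B3LYP-D3(BJ)/def2-SVP, gas phase, geometries and harmonic frequencies included; in this class one molecule passes through the saddle point; each barrier is taken from the minimum at the reactant end of the path. No vibration is ever at rest; what all of them keep at absolute zero is the zero-point energy, and its change enters the barrier. For this step the calculation gives 63.4 kcal/mol in electronic energy and 61.9 kcal/mol with zero-point energy: its correction is -1.5 kcal/mol. Over 33 counted steps of the class: a median correction of -1.7 kcal/mol, -2.1 kcal/mol to -1.5 kcal/mol for four in five; this step's correction lies at the upper end of that range. With only the electronic barrier of a further step in hand: take off 1.7 kcal/mol, keep 0.4 kcal/mol as margin; at least four of five counted steps lay inside. The rule's answer for this step is 61.7 kcal/mol, the calculated barrier 61.9 kcal/mol; they part by 0.2 kcal/mol: inside the margin.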